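Bonds to make and break in `COC(=O)C[C:8](=[O:9])[SiH:7](C)C>>COC(=O)C[C:8][O:9][SiH:7](C)C`: Si7-O9 forms and Si7-C8 breaks. As drawn, from left to right, this step is a 1,2-shift of silicon from carbon to oxygen in an acylsilane. Note to self, start with the reactant: it is an open chain with no ring and no formal charges. C8 is a carbonyl carbon, doubly bonded to O9, and it carries two single bonds, one to Si7 and one to a methylene carbon. That methylene carbon links C8 to a methyl ester group, so two carbonyl carbons stand with a single carbon between them. Si7 bears one hydrogen and two methyl groups besides C8. O9 has C8 as its one neighbour. In the step, C8-O9 drops to a single bond. What is new in the product is the oxygen bridge: O9 now joins C8 to Si7, and Si7 bears O9 in place of C8. C8 ends up with just two bonds, one to O9 and one to the methylene carbon, which makes it a neutral carbene carbon as drawn. Counted from the reactant at its lowest located minimum: electronic energies, gas phase, geometries from B3LYP-D3(BJ)/def2-SVP throughout. -0.6 kcal/mol: by so much this step's barrier moves from M06-2X/def2-TZVP, 32.1 kcal/mol, to ωB97M-V/def2-TZVP, 31.5 kcal/mol. Eight of ten of the 87 steps of its class computed alike show a move between -0.4 kcal/mol and 0.0 kcal/mol, with a median of -0.2 kcal/mol: this step lies under the lower end of that span. In the median the class hardly moves, by -0.2 kcal/mol: what matters is the allowance; for a next step computed alike expect the barrier at ωB97M-V/def2-TZVP within 0.2 kcal/mol of its barrier at M06-2X/def2-TZVP plus the class's median: the sum lay that near in eight of ten or more of the steps counted. Left as it stands, this step's 32.1 kcal/mol at M06-2X/def2-TZVP lies 0.6 kcal/mol from its barrier at ωB97M-V/def2-TZVP; once the median is added the distance is 0.4 kcal/mol (the sum: 31.9 kcal/mol): outside the allowance. This step is itself among the 87 steps counted.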